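`CC[C:8]#[N+:3][O-:6].CO[C:7]1=[CH:4]CCC1=O>>CC[C:8]1=[N:3][O:6][C@@:7]2(OC)C(=O)CC[C@@H:4]12`

`CC[C:8]#[N+:3][O-:6].C[C:7]1=[CH:4]CCC1=O>>CC[C:8]1=[N:3][O:6][C@@:7]2(C)C(=O)CC[C@@H:4]12`

Read from left to right, both reactions drawn here are of one class: each is a 1,3-dipolar cycloaddition of a nitrile oxide to an alkene.

The one thing that differs between the two drawings is the group on C7: a methoxy group in the methoxy member, a methyl group in the methyl member. Everything else is shared. One molecule in both members is the same nitrile oxide, with an ethyl group on C8, the chain C8, N3, O6, a positive charge on N3 and a negative charge on O6. The other molecule is a five-membered ring ketone with a double bond between C4 and C7. C7 is the ring carbon bonded to the carbonyl carbon, and C4 carries a hydrogen. Two bonds form in each member: C8-C4 and O6-C7. No bond breaks. C8-N3 drops from a triple to a double bond, and C4-C7 drops to a single bond. The changed group sits directly on C7, an atom that gains a new bond, the one to O6. Each product has a new five-membered ring of C8, N3, O6, C7 and C4, fused to the ketone ring through C4-C7. In that product, C8 keeps the ethyl group and C7 carries O6, C4, the carbonyl carbon and the methoxy or methyl group.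

Both kinds of energy rest on the geometries computed at B3LYP-D3(BJ)/def2-SVP, and the harmonic frequencies are computed there too; either member's barrier starts from the separated molecules; at 1.0 kcal/mol or less a gap counts as too close to call; the level B3LYP-D3(BJ)/def2-SVP and the gas phase apply to every barrier here; the free energies are for 298.15 K, each molecule taken as an ideal gas at 1 atm; at the saddle point the two molecules move as one: of two molecules' translation and rotation only one molecule's is left, and the free energy counts that loss where the electronic energy does not. In electronic energy the calculation gives 4.7 kcal/mol for the methoxy member and 8.7 kcal/mol for the methyl member; between the two lies a gap of 4.0 kcal/mol, the methoxy member being the lower. In free energy one finds a barrier of 18.4 kcal/mol for the methoxy member and of 22.3 kcal/mol for the methyl member, a gap of 3.9 kcal/mol with the methoxy member as the lower. From electronic energy to free energy the methoxy member's barrier moves by +13.7 kcal/mol and the methyl member's by +13.6 kcal/mol; the methyl member's barrier less the methoxy member's makes a gap of +4.0 kcal/mol before the change and of +3.9 kcal/mol after, a move of 0.1 kcal/mol. For the 781 pairs counted in this class, which 884 reactions make up, the sizes of the moves have these medians: 13.0 kcal/mol for a barrier, 0.4 kcal/mol for a gap; for eight of ten gaps the move is 0.8 kcal/mol or less; among the 445 pairs with a called gap in electronic energy the order is the same in free energy for 367, the other way round for none and too close to call for 78; this pair is one of those counted. With a further pair of the class in view, the estimate of the gap in free energy is the gap in electronic energy, to within 0.8 kcal/mol in eight cases of ten; a barrier by itself moves by 13.0 kcal/mol in the median, at least twice as far as a gap (0.4 kcal/mol); these numbers leave aside how near the harmonic treatment comes to the truth. Worked on this pair: a move of 0.1 kcal/mol, within the allowance of 0.8 kcal/mol; the pair's order holds: the methoxy member has the lower barrier in electronic energy and in free energy.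

How often such an estimate holds was counted on some computed cases of the class; for further cases it may hold less often.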